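`C[C:6]1=[C:9](c2ccc(F)cc2)[C@H:4]2CC[C@@H:2]1[C:3]2=[O:8]`

A methyl group sits on C6 and a fluorophenyl group on C9, the two carbons of the double bond in `C[C:6]1=[C:9](c2ccc(F)cc2)[C@H:4]2CC[C@@H:2]1[C:3]2=[O:8]>>C[C:6]1=[CH:2]CC[CH:4]=[C:9]1c1ccc(F)cc1.[C-:3]#[O+:8]`. Next to this double bond stand two carbons that each bear one hydrogen: C2 is bonded to C6, and C4 is bonded to C9. C2 and C4 are linked by a chain of two methylene groups on one side and by the carbonyl carbon C3 on the other. The starting material is a ketone, then, whose carbonyl carbon C3 is bonded to C2 and C4 and double-bonded to O8, with both of those ring carbons next to the substituted double bond. In the reaction the carbonyl unit is lost from the carbon skeleton: C4-C3 breaks and C2-C3 breaks, and C3-O8 rises to a triple bond in free carbon monoxide. In the same step, C4-C9 rises to a double bond, C6-C2 rises to a double bond, and C9-C6 drops to a single bond. C2 and C4 now each bear their hydrogen on a double-bonded carbon. The organic product is a cyclohexadiene, with six carbon atoms in its ring and its two double bonds linked through one single bond.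

33 reactions that we have computed ourselves make up a card (the numbers of one class's reactions, counted together) of this reaction's class: each is, as drawn, a cheletropic loss of carbon monoxide from a cyclic ketone to a diene; they all start from a 7-norbornenone with groups on both carbons of the double bond; each holds 15 to 19 non-hydrogen atoms in all. All energies here are electronic, at ωB97M-V/def2-TZVP//B3LYP-D3(BJ)/def2-SVP in the gas phase, and a barrier is measured from the minimum at the reactant end of the path. From 35.6 kcal/mol to 39.3 kcal/mol run the middle eight tenths of the card's barriers; the median of all is 38.1 kcal/mol. Estimating each member by the median of all the others gives a mean absolute error of 1.2 kcal/mol, and 82% of the members come out within two kcal/mol. Without this reaction in the count the card's median, its estimate, is 38.1 kcal/mol. This reaction's own calculation finds a barrier of 39.3 kcal/mol. Among the card's barriers this one lies at the upper edge of the span that holds eight of ten, within 0.1 kcal/mol of that end. The estimate stands 1.2 kcal/mol too low, which is about as large as the 1.2 kcal/mol that the card errs by on the mean. Of the two breaking bonds the card counts, in each reaction, the shorter and the longer; at the saddle point, for the shorter breaking bond (C4-C3 here) eight of ten of the card's reactions have 1.96 Å to 2.10 Å, the card estimates 2.05 Å, and the calculation gives 2.04 Å; for the longer breaking bond (C2-C3 here) eight of ten of the card's reactions have 2.11 Å to 2.27 Å, the card estimates 2.15 Å, and the calculation gives 2.16 Å.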